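The path starts at its reactant end, where every bond still stands as drawn in the ring and none has started to change. The step as drawn is `CC(=O)c1ccc([C@H:3]2[CH2:4][CH:5]=[N:2]2)cc1>>CC(=O)c1ccc(/[CH:3]=[N:2]\[CH:5]=[CH2:4])cc1`. As drawn, from left to right, this step is a four-electron ring opening of a 1-azetine.

The reactant, `CC(=O)c1ccc([C@H:3]2[CH2:4][CH:5]=[N:2]2)cc1`, is a four-membered ring of three carbons and one nitrogen, with a benzene ring attached to it. Going round the ring from the nitrogen, N2 is joined to C5 by a double bond and to C3 by a single bond, C3 is joined to C4 by a single bond, and C4 is joined to C5 by a single bond. C3 is the stereocentre of the molecule. It carries one hydrogen and the benzene ring, and that benzene ring has an acetyl group para to C3. C4 is a methylene carbon with two hydrogens. C5 carries one hydrogen, and N2 carries neither hydrogen nor any other group. Among the four atoms of the azetine ring, C3 is thus the one that bears a group other than hydrogen.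

The product, `[CH2:4]=[CH:5]/[N:2]=[CH:3]\c1ccc(C(C)=O)cc1`, is an open chain on the same benzene ring, with the acetyl group still in its para position. Read from the benzene ring, the chain runs through C3, N2 and C5 to C4, which is now a methylene end.

Four bonds are involved in the step. C4-C3 breaks. C4-C5 rises to a double bond. N2-C3 rises to a double bond. C5-N2 drops to a single bond. No pair of atoms becomes bonded that was unbonded in the reactant, so the skeleton changes through one cut, and the three remaining bonds among these atoms change their order.

Atom by atom, C3 keeps its hydrogen and its benzene ring, and its one remaining neighbour in the chain is N2. C4, bonded to C3 and C5 in the reactant, is bonded to C5 alone in the product, and it keeps both hydrogens. C5 keeps its hydrogen and stands between N2 and C4 on both sides of the arrow. N2 stands between C3 and C5 on both sides as well.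

How far a bond has come means the share that it has made of its change in Wiberg bond order between the path's two ends; energies are electronic, at B3LYP-D3(BJ)/def2-SVP, in the gas phase, counted from the minimum at the reactant end of the path. 34.1 kcal/mol is the barrier, -6.8 kcal/mol the reaction energy. The saddle point has C4-C3 at 2.16 Å (bond order 0.53). 47%: so far the breaking bond has come at the saddle point; over 284 steps of the class, computed alike, the median is 46%, and the middle eight tenths run from 44% to 50%: this step lies inside that span. These steps split at their median reaction energy, -6.2 kcal/mol: the more downhill half has its saddle points at a median of 45%, the other half at 47%: in this class the bonds have come less far at the saddle points of the more downhill steps; this step is of the more downhill half. Its class beside two others computed alike, in the order of their median reaction energies; each gives that median and the median of how far the bonds have come at the saddle points: a Diels-Alder reaction, 3,848 steps: -34.9 kcal/mol, 35%; a [3,3]-sigmatropic rearrangement of an allylic cyanate or thiocyanate to an isocyanate or isothiocyanate, 162 steps: -29.8 kcal/mol, 38%; this step's class, 284 steps: -6.2 kcal/mol, 46%. Eight of ten or more of the steps of this step's class keep within 4 points of its median; allow for as much on a next step of the class; less far the more downhill that next step is.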